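Two bonds have to be made in the reaction `C[C:1](C)=[S+:3][O-:2].c1cncc([C:6]#[CH:7])c1>>C[C:1]1(C)[S:3][O:2][CH:7]=[C:6]1c1cccnc1`: C1-C6 and O2-C7. No bond has to be broken outright. C1-S3 drops to a single bond, and C6-C7 drops to a double bond. S3-O2 is drawn as a single bond on both sides of the arrow.

The structure on the left carries its formal charges on adjacent atoms: S3 is positive and O2 is negative. S3 is doubly bonded to C1, which bears two methyl groups. The atoms C1, S3 and O2 make a chain with S3 in the middle, so C1 and O2 are the two ends of that chain, and these two ends are the atoms that take up the new bonds.

The partner is a terminal alkyne. C7 carries the hydrogen, and C6 carries a six-membered ring with one nitrogen atom, attached through a ring carbon two bonds from the nitrogen. The ring nitrogen is not a labelled atom, and none of the bonds that change touches it.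

The drawn product shows which end goes to which carbon: C1 is bonded to C6, the carbon with the six-membered ring, and O2 is bonded to C7, the carbon with the hydrogen. C7 keeps its hydrogen on both sides of the arrow. The ring of the product has five atoms, running C1, S3, O2, C7, C6 and back to C1, with a double bond between C7 and C6. C1 now has bonds to the two methyl groups, to S3 and to C6. Both formal charges are gone from the drawn product, and S3 has single bonds to C1 and O2.

The step passes through one saddle point, where the reacting atoms form a ring of five atoms.

Energies are electronic, at B3LYP-D3(BJ)/def2-SVP; the barrier is counted from the complex of the two partners; each number in a solvent rests on single points at the gas-phase geometries and is set against the gas phase; 0.5 kcal/mol or less counts as about the same. The calculation finds a barrier of 20.9 kcal/mol in the gas phase. In acetonitrile the conductor-like model raises the barrier by 2.0 kcal/mol and SMD raises it by 1.5 kcal/mol. In toluene the conductor-like model raises the barrier by 1.1 kcal/mol and SMD raises it by 0.6 kcal/mol. Of the two solvents in the conductor-like model, acetonitrile gives the higher barrier, by 0.9 kcal/mol. The charges are IAO charges. The labelled atoms are C1, S3 and O2 of the three-atom chain and the alkyne carbons C6 and C7, and the bonds that change at them are C1-C6, O2-C7, C1-S3, C6-C7 and S3-O2. The labelled atoms bear 0.46 e less charge, whatever its sign, at the transition state than at the reactant end of the path. In every 100 steps computed alike whose labelled atoms bear over 0.10 e less charge, signs aside, at the transition state, acetonitrile in the conductor-like model lowers the barrier in 30, raises it in 35 and leaves it about the same in 35: this step belongs to the 35 with the higher barrier; in SMD acetonitrile raises this step's barrier. A basis as small as def2-SVP describes oxidised sulfur poorly. B3LYP-D3(BJ)/def2-SVP puts this step's gas-phase barrier too low: on the same geometries ωB97M-V/def2-TZVP gives 29.8 kcal/mol.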